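Bonds to make and break in `O=[S:2]1(=O)[CH2:6][CH:5]=[CH:7][C@H:1]1c1ccc(Cl)cc1>>O=[S:2]=O.Clc1ccc(/[CH:1]=[CH:7]/[CH:5]=[CH2:6])cc1`: C6-S2 and C1-S2 break, C6-C5 rises to a double bond, C7-C1 rises to a double bond, and C5-C7 drops to a single bond. The step drawn here, read from left to right, is a cheletropic loss of sulfur dioxide from a 3-sulfolene to a diene.

Start with the reactant, `O=[S:2]1(=O)[CH2:6][CH:5]=[CH:7][C@H:1]1c1ccc(Cl)cc1`. It is a ring of five atoms: one sulfur and four carbons. Walking round it from the sulfur, the ring runs S2, C6, C5, C7, C1 and back to S2. S2 carries two oxygens, each drawn with a double bond, and these stay on the sulfur through the step: they leave with it as `O=S=O`. C6 is a plain methylene carbon with two hydrogens. C5 and C7 are the two alkene carbons of the ring, each with one hydrogen. C1 is the substituted ring carbon: it has one hydrogen and a para-chlorophenyl group, and it is drawn as a stereocentre. The chlorine stands para to the benzene carbon joined to C1.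

So S2 has two carbon neighbours, and as drawn they differ. C6-S2 runs to a methylene carbon. C1-S2 runs to a carbon that bears the aryl group and a hydrogen.

On the product side the sulfur has left the carbon skeleton. The four carbons stay connected in the same sequence, C6, C5, C7, C1, now as an open chain: the diene `[CH2:6]=[CH:5]/[CH:7]=[CH:1]/c1ccc(Cl)cc1`. C6 is a terminal methylene, double-bonded to C5. C5 and C7 are joined by a single bond. C7-C1 is the other double bond, drawn as the E isomer, with the para-chlorophenyl group on C1 trans to C5. C1 has three neighbours in the diene and is a stereocentre no longer. Every carbon keeps the hydrogens it had, and no new connection appears between atoms: among the carbons, each change is a change of bond order.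

The thing to ask of this step is how far along its path the saddle point lies, with both sulfur-carbon bonds on their way to breaking.

At B3LYP-D3(BJ)/def2-SVP in the gas phase: electronic energies, counted from the minimum at the reactant end of the path; a bond's progress is the share made of its change in Wiberg bond order between the path's two ends. 15.6 kcal/mol up to the saddle point, -2.4 kcal/mol from end to end of the path. At the saddle point C6-S2 measures 2.20 Å (bond order 0.41) and C1-S2 measures 2.43 Å (bond order 0.27). At the saddle point the two breaking bonds have come 54% of their way on the mean; its class, 408 steps computed alike, has a median of 54%, with eight of ten from 50% to 58%: this step lies inside that span. These steps split at their median reaction energy, +1.1 kcal/mol: the half with the lower reaction energies has its saddle points at a median of 54%, the other half at 55%: within a point of each other: in this class the two halves do not part; this step is of the half with the lower reaction energies. Over 87 classes computed alike the classes' saddle points lie at a median of 27% in the most downhill third of the classes, by their median reaction energies (-107.9 kcal/mol to -31.5 kcal/mol), of 39% in the middle third and of 51% in the third at the uphill end (-9.5 kcal/mol to +39.7 kcal/mol); this step's class, at +1.1 kcal/mol, stands in the last third; for related steps textbooks know this direction, the more downhill the earlier the saddle point, as the Hammond postulate. In this step's class the bonds have come within 4 points of the class's median in eight of ten or more of the steps: so much to allow for on a next step of the class. With the geometries unchanged, a better level, ωB97M-V/def2-TZVP, gives this step a barrier of 29.4 kcal/mol. For steps of this kind ωB97M-V/def2-TZVP puts the reaction energy about 13 kcal/mol higher than B3LYP-D3(BJ)/def2-SVP does, which would make it about +11 kcal/mol for this step. In electronic energy the step is therefore uphill, not downhill. At ωB97M-V/def2-TZVP the median reaction energy for this step's class would be about +14 kcal/mol in place of +1.1 kcal/mol.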